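`O=C(O)CSc1c[cH:1][c:7]2c(o[n:2][c:9]2-[c:6]2[cH:4]ccc[c:5]2[F:8])c1Cl`

This molecule has a benzene ring fused to a five-membered isoxazole ring, and a separate fluorinated benzene ring hangs off the isoxazole carbon C9 through its carbon C6. The fused benzene ring also carries a chlorine and a thioacetic acid chain.

`O=C(O)CSc1c[cH:1][c:7]2c(o[n:2][c:9]2-[c:6]2[cH:4]ccc[c:5]2[F:8])c1Cl`

The moving part is C6-C9, the link between those ring systems. No bond forms or breaks: this is a turn about the single bond between two aromatic rings, through the point where they lie in one plane. Of the four atoms beside the axis, C5 bears a fluorine, C4 bears a hydrogen, C7 belongs to a fused ring and N2 is bare.

Before any calculation, the forecaster reasoned that conjugation across the link pulls the rings toward flatness while contacts on both edges push against it. The main clash, in that thinking, was H4 pointing at H1, softened because exocyclic angles on a five-membered ring splay outward and hold those hydrogens further apart than in a phenylnaphthalene. On the other edge the forecaster saw little crowding, as N2 carries no hydrogen, but judged that the lone pairs on F8 and N2 repel electrostatically at a cost above that of a simple contact. With both edges destabilised and only modest compensation from conjugation, the forecaster still let in-plane opening of the angles at C9 and C6 keep the barrier low, adding a share for the hydrogen contact and a like share for the fluorine and nitrogen. The minimum, it reasoned, ought to be clearly twisted, a bit beyond an unsubstituted phenyl on this ring system, as the ortho fluorine adds repulsion. The chlorine and the thioacetic acid chain struck the forecaster as too remote to matter.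

Now the calculation. The medium is the gas phase, the energy electronic, the zero the starting minimum; a free energy is named as such. Trained on ωB97M-V/def2-TZVPD data, the neural network potential OrbMol v2 supplied geometries and energies; only one starting conformer was followed. How much does the turn cost? It comes to a barrier of 2.9 kcal/mol in electronic energy. The thermal count gives a free energy barrier of 3.8 kcal/mol at 298 K, low modes after Grimme. The guess for the barrier, 3.0 kcal/mol, lay 0.1 kcal/mol too high. How do the ends of the turn compare? The two minima lie 0.1 kcal/mol apart in electronic energy, too little to call one the lower. Counted in free energy, end minus start is 0.2 kcal/mol.

Next, the geometry. At the saddle point C5 faces N2 and C4 faces C7. The twist about C6-C9 moves from about 50° through 0° at the saddle point to about 50°. The guess for the twist at the start, 44°, lay about 6° too narrow. The torsion C5-C6-C9-C7 measures 180° at the saddle point. Which contacts stand out along the way? At the saddle point F8···N2 is down to 2.61 Å. Now take the edge where the hydrogens meet. The nearest approach on that side is H4···H1 at 1.89 Å. What does the frame do meanwhile? C6-C9 is 1.47 Å at the start, 1.48 Å at the saddle point and 1.47 Å at the end. The angle C6-C9-C7 goes from 127° at the start to 129° at the saddle point and to 127° at the end. A second flat form, C5 beside C7, was left out.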